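Let us put the step on the board: `CC/[CH:8]=[S+:9]/[O-:6].COC(=O)[C:2]#[C:4]C(F)(F)F>>CC[C@H:8]1[S:9][O:6][C:4](C(F)(F)F)=[C:2]1C(=O)OC`. On the left, C8 carries an ethyl group and one hydrogen and is doubly bonded to S9, and S9 carries O6, with a formal plus on sulfur and a formal minus on oxygen. In the alkyne, C2 bears the ester group and C4 bears the trifluoromethyl group. The step drawn here, read from left to right, is a 1,3-dipolar cycloaddition of a sulfine (a thiocarbonyl oxide) to an alkyne. Partner A is `CC/[CH:8]=[S+:9]/[O-:6]`, which bears O6, C8 and S9, and partner B is `COC(=O)[C:2]#[C:4]C(F)(F)F`, which bears C2 and C4.

On the right we see a five-membered ring made of C8, S9, O6, C4 and C2. Two bonds form, C8-C2 and O6-C4. C8-S9 drops to a single bond, and C2-C4 drops to a double bond. When we ask how far each bond has come, the bond orders are of Wiberg's kind, in the IAO basis and the charges are IAO charges, at B3LYP-D3(BJ)/def2-SVP.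

What would one expect from the structures alone? The forecaster pictured C8 as the soft, nucleophilic end of the dipole. It expected a low barrier from such a dipole meeting a doubly activated alkyne. It reasoned that the carbon bearing the trifluoromethyl group would be the strongest electrophilic site, and that a penalty should come from this carbon receiving oxygen. The forecaster concluded that C8 should engage the alkyne first, and that the electronegative O6 would close as the ring forms. It expected the two forming bonds to have similar lengths. It reasoned that a carbon-carbon single bond should be intrinsically longer than a carbon-oxygen bond, and that C8-C2 would therefore be further along in bond order.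

Now we go to the saddle point, which the calculation locates with a single imaginary frequency of 353i cm-1. Its geometry has C8-C2 at 2.45 Å and O6-C4 at 1.91 Å at the transition state. The forecast of 2.20 Å for C8-C2 is 0.25 Å shorter than the calculated value. On the oxygen side, the forecast of 2.22 Å for O6-C4 is 0.31 Å longer than the calculated value.

How far have the bonds come? The two new bonds show a C8-C2 bond order of 0.23 and an O6-C4 bond order of 0.40. C8-C2 stands at 23% of its change in bond order, and O6-C4 stands at 34% of its change in bond order. The blind forecast that C8-C2 would be further along than O6-C4 at the transition state has the numbers leaning against it: they put O6-C4 ahead, though not by enough on every measure for a firm call. The bonds inherited from the reactants show a C8-S9 bond order of 1.44 at the transition state, a C2-C4 bond order of 2.35 and an S9-O6 bond order of 1.10. The two forming bonds have made 29% of their change in bond order on average, and this is an early transition state.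

Which partner gives electrons? Partner A has given up 0.15 e of charge at the transition state, and partner B has taken up 0.15 e of charge at the transition state. Turning to the frontier orbitals, the gap from the HOMO of partner A to the LUMO of partner B at B3LYP-D3(BJ)/def2-SVP, 4.6 eV, is smaller than the gap from the HOMO of partner B to the LUMO of partner A at B3LYP-D3(BJ)/def2-SVP, 6.5 eV.

We come to the energies now, and barriers are counted from the separated molecules; unless something else is named they are given in electronic energy, in the gas phase, at ωB97M-V/def2-TZVP//B3LYP-D3(BJ)/def2-SVP. What does it cost to bend each partner into shape? The electronic distortion energy of partner A at B3LYP-D3(BJ)/def2-SVP in the gas phase, 10.2 kcal/mol, and that of partner B, 10.2 kcal/mol, are about the same. Against this cost stands an electronic interaction energy of -19.0 kcal/mol between the two distorted partners at the transition state at B3LYP-D3(BJ)/def2-SVP in the gas phase.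

How high is the climb? The calculation gives a barrier of 12.3 kcal/mol in electronic energy above the separated molecules at ωB97M-V/def2-TZVP//B3LYP-D3(BJ)/def2-SVP in the gas phase. The blind forecast of 14.0 kcal/mol for the barrier in electronic energy above the separated molecules at ωB97M-V/def2-TZVP//B3LYP-D3(BJ)/def2-SVP in the gas phase lies 1.7 kcal/mol over the calculated value and counts as a hit. The step ends with a reaction energy of -60.6 kcal/mol in electronic energy between the separate, relaxed molecules of the two sides at ωB97M-V/def2-TZVP//B3LYP-D3(BJ)/def2-SVP in the gas phase.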